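The structures drawn are `C1[C@@]([C@H]([OH:9])c2ccco2)(C(OCC)=O)O1.[n+:4]1(ccn(C)c1)[C:1](=O)C.O=C([O-:6])C>>[C:1](C)(=O)[O:9][C@H](c1ccco1)[C@@]1(OC1)C(=O)OCC.O=C([OH:6])C.c1[n:4]ccn1C`. The substrate is a secondary alcohol: O9 bears H9 on a carbon joined to a furan ring and to an epoxide ring, and that epoxide ring also carries the ethyl ester group. The acetyl methylimidazolium has its acetyl carbon C1 on the ring nitrogen N4 and bears a positive charge. The acetate bears a negative charge. In the products O9-C1 and H9-O6 are new bonds, while C1-N4 and O9-H9 are lost.

What happens here is an acyl transfer from an acyl imidazolium ion to an alcohol, with a carboxylate taking the proton.

What height of barrier would a reader of these structures expect? The forecaster saw the drawings, the bonds that change, the method and what was asked, but no number. The forecaster reasoned that a neutral leaving group and a strongly electrophilic carbonyl carbon would make the acetyl methylimidazolium a very strong acylating agent. It reasoned that neutralising the charges should ease the barrier. The forecaster thought a tightly bound ion pair would have to reorganise at a cost. The neighbouring epoxide, ester group and furan ring should make the alcohol less nucleophilic. From these points the forecaster judged the height of the barrier.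

What should the forming bonds look like at the saddle point? In the gas phase acetate should be a powerful base, and it should pull H9 well across. The forecaster expected H9 to lie closer to O6 than to O9, with H9-O6 stretched but mostly formed. It reasoned that alkoxide character would build up only as O9 bound to C1. The forecaster expected O9-C1 to be partly formed at a fairly long distance, since a highly electrophilic carbon would allow attack from there.

How high is the barrier in the calculation? Both energies and geometries are those of a neural network potential named OrbMol v2. The potential was trained to match ωB97M-V with def2-TZVPD. Each electronic energy includes a correction from a small network trained on similar steps at the potential's target DFT level. Throughout, counting starts at the minimum at the start of the path, with gas-phase electronic energy; at the start of the path the molecules form a single complex. The calculation yields a barrier of 9.4 kcal/mol. The blind guess of 9.0 kcal/mol for the barrier turned out 0.4 kcal/mol too low. The step as drawn has a reaction energy of -20.1 kcal/mol from one end of the path to the other, where the products remain together as one complex. The start is one located arrangement of the partners, in one conformer, which need not be the lowest.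

How far have the bonds changed at the saddle point? GFN2-xTB provided the bond orders, of Wiberg's kind. Now the bonds that break. The acetyl group shows C1-N4 of length 1.44 Å at the path's reactant end and C1-N4 at 1.52 Å in the transition state. The hydroxyl group shows an O9-H9 separation of 1.03 Å at the reactant end of the path and O9-H9 at 1.42 Å in the transition structure. Those bonds carry C1-N4 with a bond order of 0.81 and O9-H9 with a bond order of 0.19.

Where does the attacking oxygen stand? The new carbon-oxygen bond shows O9-C1 with a bond order of 0.38. Its lengths are O9-C1 at 1.35 Å in the path's last minimum and O9-C1 at 1.90 Å in the transition state. The forecast of 1.82 Å for O9-C1 was 0.08 Å too short.

And the proton? The new bond to O6 shows H9-O6 with a bond order of 0.65. Its lengths are H9-O6 at 1.01 Å in the path's last minimum and H9-O6 at 1.06 Å at the saddle. The guess of 1.14 Å for H9-O6 came out 0.08 Å too long. Zero-point energy is left out of the electronic energies, and a hydrogen moves in this step. The drawing leaves out a hydrogen bond from the former H9 to N4, present at the end. At the end of this path the imidazole has left the carbon; a shallow tetrahedral adduct on the way is not ruled out at the reference level.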